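One ring methylene of the enamine is swapped for an oxygen, and that is the change we put on the board: the cyclohexanone proline enamine `O=[C:9]([C@H]1CCC[N:8]1[C:10]1=[CH:7]CCCC1)[OH:11]` beside the pyranone proline enamine `O=C([C@H]1CCC[N:8]1[C:10]1=[CH:7]COCC1)[OH:11]`. Both rings have six atoms. Counting around the pyranone ring, we find the new oxygen one methylene from C7 and two methylenes from C10. It carries no label: it is none of the reacting atoms. We also note that the ring carbon bearing the aryl group in the substrate is drawn with opposite handedness in the two members, `O=Cc1ccc([C@H]2COC(=O)C2)cc1` and `O=Cc1ccc([C@@H]2COC(=O)C2)cc1`. The source is the neural network potential OrbMol v2.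

Now the step itself, drawn for the cyclohexanone proline enamine: `O=C1C[C@@H](c2ccc([CH:6]=[O:3])cc2)CO1.O=[C:9]([C@H]1CCC[N:8]1[C:10]1=[CH:7]CCCC1)[OH:11]>>O=C1C[C@@H](c2ccc([C@@H:6]([OH:3])[C@@H:7]3CCCC/[C:10]3=[N+:8]3\CCC[C@@H]3[C:9](=O)[O-:11])cc2)CO1`. C6-C7 forms between the aldehyde carbon and the enamine carbon. O3-H11 forms and H11-O11 breaks. C10-C7 drops to a single bond, N8-C10 rises to a double bond, and O3-C6 drops to a single bond. The product carries a positive charge on N8 and a negative charge on O11.

What does an oxygen in that ring do to the barrier? And what does it do to the three bonds at the transition state?

For the energies, barriers start at the separated molecules and are given as gas-phase electronic energy, save where noted. In the calculation, from the cyclohexanone proline enamine member to the pyranone proline enamine member the barrier goes down by 5.2 kcal/mol, from 8.1 kcal/mol to 2.9 kcal/mol. Each barrier comes from one starting conformer only. A fit to DFT on like steps has the saddle point lowered by three tenths of a kcal/mol.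

We turn to the transition states. C7 is the ring atom that makes the new carbon-carbon bond, so we ask about that one to begin with. How long is C6-C7 in each member? C6-C7 at the transition state of the cyclohexanone proline enamine member, 1.92 Å, is shorter than that bond at the transition state of the pyranone proline enamine member, 1.97 Å.

Then we look at H11, which stands between two oxygens. What is its distance to the aldehyde oxygen? O3-H11 at the transition state of the cyclohexanone proline enamine member, 1.30 Å, is shorter than that bond at the transition state of the pyranone proline enamine member, 1.45 Å. And its distance to the acid oxygen? H11-O11 at the transition state of the cyclohexanone proline enamine member, 1.11 Å, is longer than that bond at the transition state of the pyranone proline enamine member, 1.05 Å.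

Where does H11 stand within each member? O3-H11 at the transition state of the cyclohexanone proline enamine member, 1.30 Å, is longer than H11-O11, 1.11 Å, and O3-H11 at the transition state of the pyranone proline enamine member, 1.45 Å, is longer than H11-O11, 1.05 Å.

On the product side, the reaction energy between the separate, relaxed molecules of the two sides for the cyclohexanone proline enamine member, -2.8 kcal/mol, is higher than that for the pyranone proline enamine member, -8.9 kcal/mol.

Does the O3-H11 distance at the transition state go along with the barrier here?

In this pair the lower barrier goes with the longer O3-H11 distance at the transition state. The potential's model is ωB97M-V/def2-TZVPD.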